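I look at the drawing, `CCC[C:3]#[N+:8][S-:5].CCC[C:7]#[N:1]>>CCC[c:3]1[n:8][s:5][c:7](CCC)[n:1]1`, and I go straight to the groups. C3 carries a propyl chain. C7 carries a propyl chain too. N1 has no substituent at all, only its triple bond to C7. On the other molecule, C3 is triple-bonded to N8, N8 bears the formal plus charge, and S5, next to it, bears the formal minus.

As drawn, from left to right, this step is a 1,3-dipolar cycloaddition of a nitrile sulfide to a cyano group.

Partner A is `CCC[C:3]#[N+:8][S-:5]`, which bears C3, S5 and N8, and partner B is `CCC[C:7]#[N:1]`, which bears N1 and C7.

Now the bonds. C3 must bond to N1, and S5 must bond to C7. Two bonds form. The drawn product is a five-membered ring with a propyl chain on each of its two carbons. That much I can commit to from the structures alone. What stays open? How long are the new bonds at the saddle point? How far has each one come? Which partner gives electrons? How high is the climb, and where does it end?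

I take the geometry next. The transition state has C3-N1 at 2.06 Å and S5-C7 at 2.61 Å at the transition state. I set those beside C3-N1 measuring 1.38 Å at the product end of the path and S5-C7 measuring 1.74 Å.

Lengths alone leave me wanting a scale. By bond order is meant the Wiberg bond order in the IAO basis, by charge the IAO charge, at B3LYP-D3(BJ)/def2-SVP. I read C3-N1 with a bond order of 0.30 at the transition state and S5-C7 with a bond order of 0.27. What about the multiple bonds C3-N8 and N1-C7? The saddle point has C3-N8 with a bond order of 2.23 and N1-C7 with a bond order of 2.57. C3-N1 has made 24% of its change in bond order, and S5-C7 has made 23% of its change in bond order. At the transition state, C3-N1 and S5-C7 are about equally far along. This is an early transition state. Along the path the bonds change in one stage.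

Electrons now. Which way do they go? Partner A has given up 0.05 e of charge at the transition state, and partner B has taken up 0.05 e of charge at the transition state. On the orbital side, the gap from the HOMO of partner B to the LUMO of partner A at B3LYP-D3(BJ)/def2-SVP, 8.6 eV, is larger than the gap from the HOMO of partner A to the LUMO of partner B at B3LYP-D3(BJ)/def2-SVP, 6.3 eV.

I am ready for the height. Unless the sentence names something else, read every energy as electronic energy at ωB97M-V/def2-TZVP on geometries from B3LYP-D3(BJ)/def2-SVP in the gas phase and every barrier as measured from the separated molecules. The calculation gives a barrier of 6.9 kcal/mol at ωB97M-V/def2-TZVP//B3LYP-D3(BJ)/def2-SVP in the gas phase, in electronic energy, above the separated molecules.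

What does it cost to bend each partner into shape? The electronic distortion energy of partner A at B3LYP-D3(BJ)/def2-SVP in the gas phase, 17.1 kcal/mol, is larger than that of partner B, 6.2 kcal/mol. Against that stands an electronic interaction energy of -20.0 kcal/mol between the two distorted partners at the transition state at B3LYP-D3(BJ)/def2-SVP in the gas phase. The 17.1 kcal/mol of electronic energy to distort partner A, the 6.2 kcal/mol of electronic energy to distort partner B and the electronic interaction energy of -20.0 kcal/mol between them add up to the barrier of 3.3 kcal/mol in electronic energy above the separated molecules at B3LYP-D3(BJ)/def2-SVP in the gas phase.

One question remains: where does the step end? It ends with a -54.3 kcal/mol reaction energy at ωB97M-V/def2-TZVP//B3LYP-D3(BJ)/def2-SVP in the gas phase, in electronic energy, between the separate, relaxed molecules of the two sides.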